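Begin at the reactant end of the path, with the reaction as drawn: `COC/[CH:8]=[O+:3]/[BH3-:7]>>COC[CH2:8][O:3][BH2:7]`. As drawn, from left to right, this step is a hydride shift from boron to carbon in the Lewis adduct of a borane and a carbonyl compound.

Now read the left-hand side with me. What is B7 holding? Three hydrogens, one of them named H7, and O3, so you are looking at a boron with four neighbours and a formal negative charge. And O3? It carries the formal positive charge and is joined to C8 by a double bond. C8 has one hydrogen of its own and a short chain: a methylene group, an ether oxygen and a methyl group. That chain has no labels, and you can leave it aside today.

Now turn to the right-hand side. Where has H7 gone? It is bonded to C8, which now has two hydrogens. B7 has two hydrogens left, and both formal charges are gone. Two bonds are at stake in the drawing: H7-C8 forms and B7-H7 breaks. C8-O3 drops to a single bond. B7 and C8 are both neighbours of O3, so H7 travels between two atoms that are linked through O3.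

You need two conventions for the numbers ahead. The level is B3LYP-D3(BJ)/def2-SVP in the gas phase and the energies are given in electronic energy, unless something else is named; a barrier is counted from the minimum at the reactant end of the path. Bond orders are Wiberg bond orders in the IAO basis.

So, how high does the path go between its two ends? The calculation gives a 14.2 kcal/mol barrier in electronic energy above the minimum at the reactant end of the path at B3LYP-D3(BJ)/def2-SVP in the gas phase. Beside it stands a 12.6 kcal/mol barrier in electronic energy above the minimum at the reactant end of the path at ωB97M-V/def2-TZVP//B3LYP-D3(BJ)/def2-SVP in the gas phase.

Where does the transition state lie? The transition state lies at 3% of the stretch of the path in which the bonds change. And how far have the two bonds come there, judged by bond order? The two forming and breaking bonds have made 6% of their change in bond order at the transition state, on average: by that measure (under 40% early, over 60% late) it is early; where it lies on the way, in per cent of the stretch, is another measure. Along the path the bonds change in one stage.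

Now look at H7 and the two atoms it links, B7 and C8: at 2% of the stretch of the path in which the bonds change the electronic energy at B3LYP-D3(BJ)/def2-SVP in the gas phase is 14.2 kcal/mol above the minimum at the reactant end of the path, with H7-C8 at 2.11 Å (bond order 0.06), B7-H7 at 1.24 Å (0.88). Keep your eye on H7-C8 and B7-H7 at the next point: at 27% of that stretch the energy is 11.6 kcal/mol, with H7-C8 at 1.75 Å (bond order 0.22), B7-H7 at 1.30 Å (0.67).

At 27% of that stretch the path is not yet at its end: the energy there lies 50.9 kcal/mol above the minimum at the product end of the path. For the step as a whole, you get a reaction energy in electronic energy between the minima at the two ends of the path at B3LYP-D3(BJ)/def2-SVP in the gas phase that comes to -39.3 kcal/mol.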